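`C/[N:4]=[N+:5](\C)[N-:2]C.c1csc([C:1]#[CH:3])c1`

Methyl groups sit on all three nitrogens of the chain N4, N5, N2, and a thiophene ring sits on C1 of the alkyne, joined through the ring carbon next to sulfur: `C/[N:4]=[N+:5](\C)[N-:2]C.c1csc([C:1]#[CH:3])c1>>C[N:4]1[N:5](C)[N:2](C)[C:1](c2cccs2)=[CH:3]1`. The step drawn here, read from left to right, is a 1,3-dipolar cycloaddition of an azimine to an alkyne.

Take the nitrogen partner, `C/[N:4]=[N+:5](\C)[N-:2]C`, atom by atom. It is an open chain of three nitrogens with N5 in the middle. N4 stands at one end, with a double bond to N5 and a single bond to its methyl group. N5 carries the formal plus charge and a methyl group of its own. N2 stands at the other end, joined to N5 by a single bond, and it carries the formal minus charge and a methyl group as well.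

The other partner, `c1csc([C:1]#[CH:3])c1`, has a carbon-carbon triple bond at the end of a short arm on the thiophene ring. C1 is the alkyne carbon bonded to the ring, and C3 is the alkyne carbon that carries a hydrogen.

Two bonds form. N4-C3 joins the nitrogen end drawn with the double bond to the alkyne carbon with the hydrogen. N2-C1 joins the nitrogen end drawn with the minus charge to the alkyne carbon with the thiophene ring. Nothing breaks as drawn. N4-N5 drops to a single bond. C3-C1, drawn triple in the alkyne, is drawn double in the product, `C[N:4]1[N:5](C)[N:2](C)[C:1](c2cccs2)=[CH:3]1`. N5-N2 is drawn single on both sides of the arrow.

The product is a neutral ring, and its atoms can be walked in order: N4 to N5, N5 to N2, N2 to C1, C1 to C3, and C3 back to N4. The three methyl groups stay on their nitrogens, the thiophene ring stays on C1, and the hydrogen stays on C3. At the saddle point the reacting atoms form a ring of five atoms.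

How far a bond has come means the share that it has made of its change in Wiberg bond order between the path's two ends; energies are electronic, at B3LYP-D3(BJ)/def2-SVP, in the gas phase, counted from the complex of the two partners. The step has a barrier of 10.9 kcal/mol and a reaction energy of -47.6 kcal/mol. At the saddle point N4-C3 measures 1.97 Å (bond order 0.42) and N2-C1 measures 2.44 Å (bond order 0.20). The 158 steps of its class, computed alike, have a median of 30% for how far the two forming bonds have come at the saddle point, and eight of ten lie between 28% and 32%; here it is 28% on the mean: this step lies at the lower edge of that span, within a point of its end. Up to a reaction energy of -51.5 kcal/mol, their median, these steps make up the more downhill half, with saddle points at a median of 29%; the other half at 30%: within a point of each other: in this class the two halves do not part; this step is of the less downhill half. Three classes, computed alike and ordered by their median reaction energies, each with that median and, behind it, the median of how far the bonds have come at its saddle points: this step's own class, 158 steps: -51.5 kcal/mol, 30%; 90 steps of the kind a [3,3]-sigmatropic rearrangement of an allylic imidate to an amide (the Overman type): -19.1 kcal/mol, 45%; 158 steps of the kind a loss of carbon monoxide from a furan-2,3-dione to an alpha-oxoketene: +18.8 kcal/mol, 69%. In this step's class the bonds have come within 2 points of the class's median in eight of ten or more of the steps: so much to allow for on a next step of the class.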